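To the forecaster, the step `C[Se@@:8](=[O:2])[C:7](C)(C)[CH2:5]CC(=O)C(F)(F)F>>C[Se:8][OH:2].C[C:7](C)=[CH:5]CC(=O)C(F)(F)F` should be one cyclic movement of O2, H5, C5, C7 and Se8. The step drawn here, read from left to right, is a selenoxide syn elimination. The drawing supplies the details. Se8 bears a methyl group, the doubly bonded oxygen O2 and the carbon C7. C7 carries two further methyl groups and is joined to C5. C5 is a methylene carbon that holds H5 and links on to a second methylene group, and that group is joined to a ketone carbon bearing a trifluoromethyl group. Two bonds break, H5-C5 and C7-Se8, and one forms, H5-O2. C5-C7 rises to a double bond, and O2-Se8 drops to a single bond. The products are `C[Se]O` and `CC(C)=CCC(=O)C(F)(F)F`.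

The forecaster reasoned that the two methyl groups on C7 would push C7-Se8 toward cleavage. It reasoned that the well-substituted alkene on the product side would lower the barrier as well. A barrier estimate should rest on these two features. The forecaster judged the trifluoromethyl ketone too distant to alter the character of the step. The forecaster assumed a synchronous movement with neither a carbanion nor a carbocation stage. It pictured a transition state with H5-C5 clearly stretched and H5 not yet transferred. It pictured C7-Se8 elongated as well. The forecaster argued that partly broken and partly formed bonds would place the transition state neither clearly early nor late. It concluded that the position would be central.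

The computed path begins with the carbon-hydrogen bond that must break. The optimised structures have H5-C5 measuring 1.10 Å at the reactant end of the path and H5-C5 measuring 1.28 Å at the transition state. The forecast of 1.35 Å for H5-C5 turned out 0.07 Å too long, which counts as a hit. The second breaking bond comes next, and the calculation has C7-Se8 measuring 2.05 Å at the reactant end of the path and C7-Se8 measuring 2.56 Å at the transition state. The forecast of 2.45 Å for C7-Se8 turned out 0.11 Å too short, which counts as a hit. The forming bond stands with H5-O2 measuring 1.33 Å, on the way to H5-O2 measuring 0.98 Å at the product end of the path.

How far has each bond come at the saddle point? By bond order is meant the Wiberg bond order in the IAO basis, by charge the IAO charge, at B3LYP-D3(BJ)/def2-SVP. The structure carries a bond order of 0.36 for H5-O2 at the transition state, a bond order of 0.53 for H5-C5 and a bond order of 0.42 for C7-Se8. The bond between the two carbons of the coming alkene has a bond order of 1.26 for C5-C7. H5-O2 has made 44% of its change in bond order, H5-C5 has made 46% of its change in bond order and C7-Se8 has made 48% of its change in bond order. H5-C5 and H5-O2 are about equally far along at the transition state. The three forming and breaking bonds have made 46% of their change in bond order on average at the transition state, with a synchronicity of 0.98 at the transition state. The blind forecast that the transition state would be central holds: the transition state is central.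

The atoms of the breaking framework also change their charges along this stretch of the path. The selenium atom starts with a charge of 1.05 e on Se8 at the reactant end of the path and reaches a charge of 0.68 e on Se8 at the transition state. The oxygen atom starts with a charge of -0.87 e on O2 at the reactant end of the path and reaches a charge of -0.73 e on O2 at the transition state. The carbon that parts from selenium starts with a charge of -0.07 e on C7 at the reactant end of the path and reaches a charge of 0.06 e on C7 at the transition state.

Energies are the remaining question. Energies are given in electronic energy with zero-point energy at ωB97M-V/def2-TZVP//B3LYP-D3(BJ)/def2-SVP in the gas phase and a barrier is counted from the reactant at its lowest located minimum, unless something else is named. The overall step comes with a reaction energy that comes to 0.3 kcal/mol between the separate, relaxed molecules of the two sides, in electronic energy with zero-point energy at ωB97M-V/def2-TZVP//B3LYP-D3(BJ)/def2-SVP in the gas phase. The surrounding medium is the next thing to ask about. Going from the gas phase to a conductor-like polarizable continuum model of acetonitrile at B3LYP-D3(BJ)/def2-SVP, in electronic energy, raises the barrier, counted from the reactant at its lowest located minimum, by 2.3 kcal/mol. Going from the gas phase to a conductor-like polarizable continuum model of toluene at B3LYP-D3(BJ)/def2-SVP, in electronic energy, raises the barrier, counted from the reactant at its lowest located minimum, by 1.2 kcal/mol. The height of the saddle point closes the account. One set of structures, the saddle point and the minima on both sides as optimised at B3LYP-D3(BJ)/def2-SVP, gives a barrier in electronic energy with zero-point energy above the reactant at its lowest located minimum in the gas phase of 13.9 kcal/mol at B3LYP-D3(BJ)/def2-SVP, 17.0 kcal/mol at B3LYP-D3(BJ)/def2-TZVP, 16.3 kcal/mol at PBE0-D3(BJ)/def2-SVP, 19.5 kcal/mol at ωB97X-D/def2-SVP and 22.3 kcal/mol at ωB97M-V/def2-TZVP. The blind forecast of 18.0 kcal/mol for the barrier in electronic energy with zero-point energy above the reactant at its lowest located minimum at ωB97M-V/def2-TZVP//B3LYP-D3(BJ)/def2-SVP in the gas phase turned out 4.3 kcal/mol too low.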